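A sceptic starts with what the drawing alone can vouch for. In `CC(=O)/[CH:2]=[N+:1](/C)[O-:8]` C2 carries an acetyl group and one hydrogen and is double-bonded to N1. N1 bears a methyl group, a formal positive charge and O8, which holds the formal negative charge and nothing else. In `COCC[C:9]#[CH:4]` the triple bond joins C4, which carries one hydrogen, to C9, which carries a chain ending in a methoxy group. Two methylene units stand between C9 and the oxygen of that group.

What has to be settled next? The two ends of one molecule can meet the two ends of the other in two ways. One way is `CC(=O)/[CH:2]=[N+:1](/C)[O-:8].COCC[C:9]#[CH:4]>>COCC[C:9]1=[CH:4][C@H:2](C(C)=O)[N:1](C)[O:8]1`: C2-C4 forms and O8-C9 forms, which gives `COCCC1=C[C@H](C(C)=O)N(C)O1`. This is the substituted carbon at oxygen path. The other way is `CC(=O)/[CH:2]=[N+:1](/C)[O-:8].COCC[C:9]#[CH:4]>>COCC[C:9]1=[CH:4][O:8][N:1](C)[C@@H:2]1C(C)=O`: C2-C9 forms and O8-C4 forms, which gives `COCC[C:9]1=[CH:4][O:8][N:1](C)[C@@H:2]1C(C)=O`. This is the substituted carbon at carbon path. Each product is a ring of five atoms, and in each C2-N1 drops to a single bond and C4-C9 drops to a double bond.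

Before any number, what could be guessed from the structures? The forecaster reasoned that C2 would be the more encumbered end of the nitrone because it bears the acetyl group. The forecaster thought that the bare O8 should sit better beside C9 and that C4 should sit better beside C2. The forecaster argued that the acetyl group would pull electron density out of the nitrone. It reasoned that the filled orbital of the alkyne should then meet the empty orbital of the nitrone. The forecaster expected the largest lobes to lie on C4 and C2, and it concluded that these two atoms should pair. The forecaster judged that both arguments would point the same way. The forecaster expected that the substituted carbon at oxygen path would have the lower barrier, and it expected a clear gap that should stay small.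

Unless something else is named, an energy here is an electronic energy at ωB97M-V/def2-TZVP on geometries from B3LYP-D3(BJ)/def2-SVP in the gas phase and a barrier is counted from the separated molecules. The blind forecast that the substituted carbon at oxygen path would have the lower barrier holds: the barrier in electronic energy above the separated molecules at ωB97M-V/def2-TZVP//B3LYP-D3(BJ)/def2-SVP in the gas phase on the substituted carbon at carbon path, 13.3 kcal/mol, is higher than that on the substituted carbon at oxygen path, 11.2 kcal/mol. On the size of the gap, the blind forecast of 2.5 kcal/mol for the gap by which the substituted carbon at oxygen path would lie below the other, both barriers taken in electronic energy above the separated molecules at ωB97M-V/def2-TZVP//B3LYP-D3(BJ)/def2-SVP in the gas phase, came out 0.4 kcal/mol too large, which counts as a hit.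

What does the comparison of the two saddle points come to? The substituted carbon at oxygen path is favoured over the substituted carbon at carbon path, of the paths computed, and the barrier in electronic energy above the separated molecules at ωB97M-V/def2-TZVP//B3LYP-D3(BJ)/def2-SVP in the gas phase of the substituted carbon at oxygen path lies 2.1 kcal/mol below that of the substituted carbon at carbon path.

A barrier is one figure, and the structures behind it still have to be looked at. What do the two saddle points look like? In each of them the reacting atoms form a ring of five atoms, and the carbonyl group on C2 is s-trans. Any talk of how far bonds have come, or of where charge sits, needs one convention: bond orders are Wiberg bond orders in the IAO basis and charges are IAO charges, at B3LYP-D3(BJ)/def2-SVP. The optimised saddle point of the one path has 2.15 Å for C2-C4 and 2.12 Å for O8-C9 at the transition state of the substituted carbon at oxygen path. Its rival has 2.22 Å for C2-C9 and 2.03 Å for O8-C4 at the transition state of the substituted carbon at carbon path. Do the two new bonds of that rival keep pace? O8-C4 and C2-C9 are about equally far along at the transition state of the substituted carbon at carbon path. And where along the way do the saddle points stand? The transition state is early in both paths.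

What can be asked of the charges? Start with the carbon that both paths share. The charge on C2 at the transition state of the substituted carbon at carbon path, -0.09 e, and that at the transition state of the substituted carbon at oxygen path, -0.08 e, are about the same. And on the oxygen? The charge on O8 at the transition state of the substituted carbon at oxygen path, -0.43 e, is more negative than that at the transition state of the substituted carbon at carbon path, -0.40 e.

Two questions remain, and the products come up in the earlier one. How do the two rings compare once they are formed? The reaction energy in electronic energy between the separate, relaxed molecules of the two sides at ωB97M-V/def2-TZVP//B3LYP-D3(BJ)/def2-SVP in the gas phase on the substituted carbon at carbon path, -50.8 kcal/mol, is higher than that on the substituted carbon at oxygen path, -52.4 kcal/mol. One more check on the barriers is open. The barrier in electronic energy above the separated molecules at B3LYP-D3(BJ)/def2-SVP in the gas phase on the substituted carbon at oxygen path, 5.9 kcal/mol, is lower than that on the substituted carbon at carbon path, 8.8 kcal/mol.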